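On the left stands `COC[C:1](=[O:3])[CH:4]=[C:5]=[O:10]`. Its C1 carries a methoxymethyl group and the carbonyl oxygen O3. Next to C1 sits C4, a carbon with one hydrogen, and C4 is joined to the ketene carbon C5, which carries O10. The other molecule, `[O:9]=[C:8]1CCC1`, is a four-membered ring ketone: its carbonyl carbon C8 stands in the ring between two methylene groups, and O9 is its carbonyl oxygen. The reaction as drawn is `COC[C:1](=[O:3])[CH:4]=[C:5]=[O:10].C1C[C:8](=[O:9])C1>>COC[C:1]1=[CH:4][C:5](=[O:10])[O:9][C:8]2(CCC2)[O:3]1`. The step drawn here, read from left to right, is a [4+2] cycloaddition of an alpha-oxoketene with a carbonyl compound to a 1,3-dioxin-4-one.

Two new bonds form, O3-C8 and C5-O9. C1-C4 rises to a double bond, while O3-C1, C4-C5 and C8-O9 each drop to a single bond. The product as drawn carries a six-membered ring.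

From the structures one would expect the two ends of the chain from O3 to C5 to behave differently. The forecaster reasoned that C5 should be strongly electrophilic, and that O3 should be a weak nucleophile. It reasoned, mistakenly, that C8 would become electrophilic only once O9 had begun to donate into C5 (a ketone's carbonyl carbon is already electrophilic, and such donation just makes it more so). One would then expect C5-O9 to change first and O3-C8 to come second. The forecaster pictured a single transition state on a path in two stages, with nucleophilic attack and then ring closure. The forecaster judged that the transition state would be central, roughly midway between complex and product. The forecaster also guessed a figure for the barrier.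

Barriers are counted from the complex of the two partners; unless something else is named they are given in electronic energy, in the gas phase, at B3LYP-D3(BJ)/def2-SVP. Bond orders are Wiberg bond orders in the IAO basis. Take the two forming bonds, O3-C8 and C5-O9: at 26% of the stretch of the path in which the bonds change the electronic energy at B3LYP-D3(BJ)/def2-SVP in the gas phase is 7.0 kcal/mol above the complex of the two partners, with O3-C8 at 2.38 Å (bond order 0.07), C5-O9 at 2.13 Å (0.17).

Where does the transition state lie? The transition state comes at 46% of the stretch of the path in which the bonds change. The blind forecast that the transition state would be central does not hold: the two forming bonds have made 26% of their change in bond order at the transition state, on average: by that measure (under 40% early, over 60% late) it is early; where it lies on the way, in per cent of the stretch, is another measure.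

How high is the barrier? Here the calculation finds a barrier in electronic energy above the complex of the two partners at ωB97M-V/def2-TZVP//B3LYP-D3(BJ)/def2-SVP in the gas phase that comes to 10.5 kcal/mol. Beside it stands a barrier in electronic energy above the complex of the two partners at B3LYP-D3(BJ)/def2-SVP in the gas phase that comes to 7.8 kcal/mol. The blind forecast of 12.0 kcal/mol for the barrier in electronic energy above the complex of the two partners at B3LYP-D3(BJ)/def2-SVP in the gas phase came out 4.2 kcal/mol too high.

Do O3-C8 and C5-O9 change together or one after the other? C5-O9 reaches half of its change at 59% of the stretch of the path in which the bonds change, and O3-C8 reaches half of its change at 70% of that stretch. The blind forecast that C5-O9 would change before O3-C8 along the path has the numbers leaning for it: they put C5-O9 ahead, though not by enough on every measure for a firm call. As for the form of the path, the forecast that the path would run in two stages does not hold: the path runs in one stage.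

Look once again at O3-C8 and C5-O9: at 99% of the stretch of the path in which the bonds change the electronic energy at B3LYP-D3(BJ)/def2-SVP in the gas phase is 13.7 kcal/mol below the complex of the two partners, with O3-C8 at 1.49 Å (bond order 0.84), C5-O9 at 1.41 Å (0.92). At 99% of that stretch the path is not yet at its end: the energy there lies 4.2 kcal/mol above the minimum at the product end of the path. The calculation gives a reaction energy of -17.9 kcal/mol in electronic energy between the minima at the two ends of the path at B3LYP-D3(BJ)/def2-SVP in the gas phase.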